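`CC(=O)c1ccc([C@:2]2(C(F)(F)F)[CH2:4][C:9](=O)[O:3]2)cc1`

A: Start at C2. That carbon carries a trifluoromethyl group and a benzene ring with an acetyl group para to it, and it is bonded to the ring oxygen O3. Its other ring neighbour is C4, a methylene carbon. C4 is bonded to the carbonyl carbon C9, and C9 is bonded to O3.

B: A lactone ring of four atoms, then. Write the step out in full.

A: The step as drawn: `CC(=O)c1ccc([C@:2]2(C(F)(F)F)[CH2:4][C:9](=O)[O:3]2)cc1>>CC(=O)c1ccc([C:2](C(F)(F)F)=[CH2:4])cc1.O=[C:9]=[O:3]`.

B: What do we call it?

A: The step drawn here, read from left to right, is a loss of carbon dioxide from a beta-lactone ([2+2] cycloreversion to an alkene).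

B: Reading the two sides, C4-C9 and C2-O3 break. C4-C2 rises to a double bond, and O3-C9 rises to a double bond. The acetyl group and the trifluoromethyl group stay in the alkene on the right. How high is the saddle point, and from which point do we count it?

A: For the energies, what follows is electronic energy at ωB97M-V/def2-TZVP on geometries from B3LYP-D3(BJ)/def2-SVP in the gas phase wherever nothing else is named, with each barrier counted from the reactant at its lowest located minimum. The calculation finds a 46.6 kcal/mol barrier in electronic energy above the reactant at its lowest located minimum at ωB97M-V/def2-TZVP//B3LYP-D3(BJ)/def2-SVP in the gas phase.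

B: Does the number move if the count starts from the minimum that the path itself reaches at its reactant end?

A: The same saddle point also carries a 46.3 kcal/mol barrier in electronic energy above the minimum at the reactant end of the path at ωB97M-V/def2-TZVP//B3LYP-D3(BJ)/def2-SVP in the gas phase.

B: Now keep the geometries and change the level. What does each one give?

A: With the saddle point and the minima on both sides kept as optimised at B3LYP-D3(BJ)/def2-SVP, the barrier in electronic energy above the reactant at its lowest located minimum in the gas phase comes to 38.5 kcal/mol at B3LYP-D3(BJ)/def2-SVP, 46.8 kcal/mol at M06-2X/6-311+G(d,p), 44.3 kcal/mol at PBE0-D3(BJ)/def2-SVP, 45.0 kcal/mol at ωB97X-D/6-311+G(d,p) and 46.6 kcal/mol at ωB97M-V/def2-TZVP.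

B: And each shift against the level that made the geometries?

A: Going from B3LYP-D3(BJ)/def2-SVP to M06-2X/6-311+G(d,p)//B3LYP-D3(BJ)/def2-SVP, in electronic energy in the gas phase, raises the barrier, counted from the reactant at its lowest located minimum, by 8.3 kcal/mol. Next, going from B3LYP-D3(BJ)/def2-SVP to PBE0-D3(BJ)/def2-SVP//B3LYP-D3(BJ)/def2-SVP, in electronic energy in the gas phase, raises the barrier, counted from the reactant at its lowest located minimum, by 5.8 kcal/mol. Likewise, going from B3LYP-D3(BJ)/def2-SVP to ωB97X-D/6-311+G(d,p)//B3LYP-D3(BJ)/def2-SVP, in electronic energy in the gas phase, raises the barrier, counted from the reactant at its lowest located minimum, by 6.5 kcal/mol.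

B: Last, the surrounding medium. What happens to the count once a continuum is placed around the molecule?

A: For one solvent, going from the gas phase to a conductor-like polarizable continuum model of toluene at B3LYP-D3(BJ)/def2-SVP, in electronic energy, lowers the barrier, counted from the reactant at its lowest located minimum, by 1.7 kcal/mol, and going from the gas phase to the SMD (solvation model based on density) continuum model of toluene at B3LYP-D3(BJ)/def2-SVP, in electronic energy, lowers the barrier, counted from the reactant at its lowest located minimum, by 1.6 kcal/mol. For the other solvent, going from the gas phase to a conductor-like polarizable continuum model of acetonitrile at B3LYP-D3(BJ)/def2-SVP, in electronic energy, lowers the barrier, counted from the reactant at its lowest located minimum, by 3.4 kcal/mol, and going from the gas phase to the SMD (solvation model based on density) continuum model of acetonitrile at B3LYP-D3(BJ)/def2-SVP, in electronic energy, lowers the barrier, counted from the reactant at its lowest located minimum, by 3.2 kcal/mol.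

B: Where does the step lead, once the carbon dioxide has left?

A: The step has a reaction energy in electronic energy between the minima at the two ends of the path at ωB97M-V/def2-TZVP//B3LYP-D3(BJ)/def2-SVP in the gas phase that comes to -12.2 kcal/mol. The path shows a reaction energy in electronic energy between the minima at the two ends of the path at B3LYP-D3(BJ)/def2-SVP in the gas phase that comes to -15.0 kcal/mol.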